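The reaction as drawn is `CO[c:5]1[cH:6][cH:10][cH:8]c(=O)[o:1]1.C[C:3]#[CH:4]>>CO[C@:5]12[CH:6]=[CH:10][C@H:8](C(=O)[O:1]1)[C:3](C)=[CH:4]2`. The ring molecule is a six-membered ring with one ring oxygen and a ring carbonyl group. C5 stands next to O1 and carries the methoxy group, and its other ring neighbour is C6. C8 carries a hydrogen and stands next to the carbonyl carbon, which is in turn bonded to O1. C10 lies between C6 and C8. In the alkyne, C3 carries the methyl group and C4 carries a hydrogen.

As drawn, from left to right, this step is a Diels-Alder reaction of a 2-pyrone with an alkyne.

As drawn, C8-C3 forms and C5-C4 forms, so a bridge of two carbons, C3 and C4, spans the ring between C8 and C5. C3-C4 goes from a triple bond to a double bond. C6-C5 and C8-C10 each drop to a single bond, and C10-C6 rises to a double bond. In the product C5 is bonded to the methoxy oxygen, O1, C6 and C4. C8 keeps its hydrogen and has C3 as a new neighbour, beside C10 and the carbonyl carbon. The carbonyl carbon stays bonded to C8 and O1, and O1 stays bonded to C5.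

What the drawing leaves open is the energy along the path and where the transition state lies on it. For what comes next, the level is B3LYP-D3(BJ)/def2-SVP in the gas phase, the energies are given in electronic energy and a barrier is counted from the complex of the two partners, unless something else is named. Throughout, the bond orders are of Wiberg's kind, in the IAO basis. The path runs in one stage.

How far apart do C8 and C3 stand along the path, and C5 and C4? The point at 24% of the stretch of the path in which the bonds change has an electronic energy at B3LYP-D3(BJ)/def2-SVP in the gas phase of 25.0 kcal/mol above the complex of the two partners, with 2.43 Å for C8-C3 (bond order 0.15), 2.28 Å for C5-C4 (0.19).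

Where on that stretch does the transition state lie? 40% of the stretch of the path in which the bonds change lies before the transition state.

How high does it stand? The climb comes out as a barrier of 28.8 kcal/mol above the complex of the two partners, in electronic energy at B3LYP-D3(BJ)/def2-SVP in the gas phase. Right beside it stands a barrier of 30.3 kcal/mol above the complex of the two partners, in electronic energy at ωB97M-V/def2-TZVP//B3LYP-D3(BJ)/def2-SVP in the gas phase.

How far have the two forming bonds come at the transition state? At the transition state the two forming bonds stand, on average, at 35% of their change in bond order; under 40% counts as early and over 60% as late, so it is early; the per cent of the stretch measures something else, the place on the way.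

What do C8 and C3, and C5 and C4, look like beyond that saddle point? The point at 74% of the stretch of the path in which the bonds change has an electronic energy at B3LYP-D3(BJ)/def2-SVP in the gas phase of 7.8 kcal/mol above the complex of the two partners, with 1.91 Å for C8-C3 (bond order 0.73), 1.76 Å for C5-C4 (0.81).

From the point at 74% of that stretch the energy has 30.8 kcal/mol yet to fall to the minimum at the product end of the path. The step carries a -23.0 kcal/mol reaction energy between the minima at the two ends of the path, in electronic energy at B3LYP-D3(BJ)/def2-SVP in the gas phase.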